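Question: how high is the barrier for the addition of the azide `N#CC[N:7]=[N+:3]=[N-:6]` to the alkyne `[CH:9]#[C:4]c1ccccn1`, and what does that number depend on?

Start from the structures as drawn. In the azide, N7 carries a methylene group that bears a cyano group; N3 is the central nitrogen with the formal positive charge, and N6 is the terminal nitrogen with the formal negative charge. In the alkyne, C4 is attached to the pyridine ring at the carbon next to the ring nitrogen, and C9 carries only a hydrogen. The product is `N#CC[n:7]1[n:3][n:6][cH:9][c:4]1-c1ccccn1`. N7-C4 forms and N6-C9 forms, so a ring of five atoms closes, in which the nitrogen with the cyanomethyl group stands next to the carbon with the pyridyl group.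

The forecaster reasoned that the cyanomethyl group should make the azide somewhat more reactive than a plain alkyl azide. It reasoned that the pyridyl group would polarise the triple bond and would steady the partial charges that develop on the way. The forecaster thought that the two neutral closed-shell molecules would still have to distort considerably, and that placing the two substituents side by side would add some cost. For the reaction energy the forecaster argued that two pi bonds would be traded for two sigma bonds, and that the new ring and its conjugation with the pyridyl group should add further stabilisation.

An energy now needs its convention: what follows is electronic energy at ωB97M-V/def2-TZVP on geometries from B3LYP-D3(BJ)/def2-SVP in the gas phase wherever nothing else is named, with each barrier counted from the separated molecules. For the approach of the two molecules to the saddle point the calculation finds a barrier in electronic energy above the separated molecules at ωB97M-V/def2-TZVP//B3LYP-D3(BJ)/def2-SVP in the gas phase that comes to 15.5 kcal/mol. On the height of the climb, the blind forecast of 26.5 kcal/mol for the barrier in electronic energy above the separated molecules at ωB97M-V/def2-TZVP//B3LYP-D3(BJ)/def2-SVP in the gas phase was 11.0 kcal/mol too high. The triazole lies at a -78.5 kcal/mol reaction energy in electronic energy between the separate, relaxed molecules of the two sides at ωB97M-V/def2-TZVP//B3LYP-D3(BJ)/def2-SVP in the gas phase. The blind forecast of -60.0 kcal/mol for the reaction energy in electronic energy between the separate, relaxed molecules of the two sides at ωB97M-V/def2-TZVP//B3LYP-D3(BJ)/def2-SVP in the gas phase was 18.5 kcal/mol too high.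

Next, the same geometries at other levels: on the geometries optimised at B3LYP-D3(BJ)/def2-SVP, the saddle point's and those of the minima on both sides, the barrier in electronic energy above the separated molecules in the gas phase comes to 8.8 kcal/mol at B3LYP-D3(BJ)/def2-SVP, 15.3 kcal/mol at M06-2X/6-311+G(d,p), 18.1 kcal/mol at M06-2X/def2-TZVP, 8.8 kcal/mol at PBE0-D3(BJ)/def2-SVP and 15.5 kcal/mol at ωB97M-V/def2-TZVP. Against the geometry's own level, going from B3LYP-D3(BJ)/def2-SVP to M06-2X/6-311+G(d,p)//B3LYP-D3(BJ)/def2-SVP, in electronic energy in the gas phase, raises the barrier, counted from the separated molecules, by 6.6 kcal/mol. With the other basis set, going from B3LYP-D3(BJ)/def2-SVP to M06-2X/def2-TZVP//B3LYP-D3(BJ)/def2-SVP, in electronic energy in the gas phase, raises the barrier, counted from the separated molecules, by 9.4 kcal/mol. For the remaining functional, going from B3LYP-D3(BJ)/def2-SVP to PBE0-D3(BJ)/def2-SVP//B3LYP-D3(BJ)/def2-SVP, in electronic energy in the gas phase, moves the barrier, counted from the separated molecules, by 0.0 kcal/mol, which counts as about the same.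

The medium comes at the end. For acetonitrile, going from the gas phase to a conductor-like polarizable continuum model of acetonitrile at B3LYP-D3(BJ)/def2-SVP, in electronic energy, raises the barrier, counted from the separated molecules, by 4.0 kcal/mol, and going from the gas phase to the SMD (solvation model based on density) continuum model of acetonitrile at B3LYP-D3(BJ)/def2-SVP, in electronic energy, raises the barrier, counted from the separated molecules, by 2.8 kcal/mol. For toluene, going from the gas phase to a conductor-like polarizable continuum model of toluene at B3LYP-D3(BJ)/def2-SVP, in electronic energy, raises the barrier, counted from the separated molecules, by 2.2 kcal/mol, and going from the gas phase to the SMD (solvation model based on density) continuum model of toluene at B3LYP-D3(BJ)/def2-SVP, in electronic energy, moves the barrier, counted from the separated molecules, by 0.4 kcal/mol, which counts as about the same.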